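Read as drawn, `O=[S@@:6]1[CH2:2][C:5](c2ccoc2)=[CH:1][CH2:7][O:8]1` is a six-membered ring of S6, C2, C5, C1, C7 and O8. S6 is bonded to C2 and O8 within the ring and carries one further oxygen outside it. C2 and C7 are methylene carbons with no substituents, the first bonded to S6 and the second to O8. Between them, C5-C1 is drawn as the ring double bond. C5 bears a furyl group and stands next to C2, whereas C1 stands next to C7 and carries only hydrogen.

The reaction as drawn is `O=[S@@:6]1[CH2:2][C:5](c2ccoc2)=[CH:1][CH2:7][O:8]1>>O=[S:6]=[O:8].c1cc([C:5](=[CH2:2])[CH:1]=[CH2:7])co1`. C2-S6 breaks and C7-O8 breaks, and sulfur and its two oxygens leave as sulfur dioxide. The four carbons stay behind as a diene with the furyl group on C5. In that diene C2-C5 rises to a double bond, C1-C7 rises to a double bond and C5-C1 drops to a single bond, while in the sulfur dioxide S6-O8 rises to a double bond. The same bonds change on both paths, and the two go by two names. The exo path starts from `O=[S@@:6]1[CH2:2][C:5](c2ccoc2)=[CH:1][CH2:7][O:8]1` and the endo path from `O=[S@:6]1[CH2:2][C:5](c2ccoc2)=[CH:1][CH2:7][O:8]1`, two drawings that differ only in the configuration at S6. These are mirror images, and either enantiomer can take either path.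

The forecaster reasoned that the outer oxygen on S6 would decide the ordering through its contact with the carbons turning into a diene. On the endo path that oxygen should lie over the developing diene. The diene could then donate into the antibonding orbital of the sulfur-oxygen bond. The departing fragment would be stabilised by this contact. On the exo path the forecaster expected that the contact would be lost and that the oxygen would gain little in return. The furyl group on C5 was thought to lower both barriers about equally. The forecaster expected that the endo path would have the lower barrier, and it guessed a definite size for the gap between the two.

What follows is electronic energy at ωB97M-V/def2-TZVP on geometries from B3LYP-D3(BJ)/def2-SVP in the gas phase wherever nothing else is named, with each barrier counted from the reactant at its lowest located minimum. On the order of the two paths, the blind forecast that the endo path would have the lower barrier holds: the barrier in electronic energy above the reactant at its lowest located minimum at ωB97M-V/def2-TZVP//B3LYP-D3(BJ)/def2-SVP in the gas phase on the exo path, 25.5 kcal/mol, is higher than that on the endo path, 23.8 kcal/mol. The blind forecast of 2.0 kcal/mol for the gap by which the endo path would lie below the other, both barriers taken in electronic energy above the reactant at its lowest located minimum at ωB97M-V/def2-TZVP//B3LYP-D3(BJ)/def2-SVP in the gas phase, came out 0.3 kcal/mol too large, which counts as a hit. The endo path is favoured over the exo path, of the paths computed; the barrier in electronic energy above the reactant at its lowest located minimum at ωB97M-V/def2-TZVP//B3LYP-D3(BJ)/def2-SVP in the gas phase of the endo path lies 1.7 kcal/mol below that of the exo path.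

What, then, can be said of the saddle points themselves? On each path the reacting atoms there form a ring of six atoms, called exo on the one and endo on the other. For their description, the bond orders are of Wiberg's kind, in the IAO basis and the charges are IAO charges, at B3LYP-D3(BJ)/def2-SVP. The transition state is central in both paths. Set side by side, the two paths are about the same in the mean share of their change in bond order that the two breaking bonds have made, the charge on C2, the charge on C7, the charge on S6 and the synchronicity, all at the transition state. A difference appears at O8, the ring oxygen of the drawn reactants: the charge on O8 at the endo transition state, -0.71 e, is more negative than that at the exo transition state, -0.68 e.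

Both paths end in the same pair of molecules, `O=S=O` and `C=CC(=C)c1ccoc1`. The reaction energy in electronic energy between the separate, relaxed molecules of the two sides at ωB97M-V/def2-TZVP//B3LYP-D3(BJ)/def2-SVP in the gas phase on the exo path, 10.6 kcal/mol, and that on the endo path, 10.6 kcal/mol, are about the same. Beside these stand the two barriers from the method of the geometries, where the barrier in electronic energy above the reactant at its lowest located minimum at B3LYP-D3(BJ)/def2-SVP in the gas phase on the exo path, 21.0 kcal/mol, and that on the endo path, 20.3 kcal/mol, are about the same.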